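I start with what the drawing demands in `F[C:5]1=[CH:6][CH:3]=[CH:7][C@H:1]1[SiH3:4]>>F[C@:5]1([SiH3:4])[CH:6]=[CH:3][CH:7]=[CH:1]1`: Si4-C5 forms and Si4-C1 breaks. That is one bond made and one bond broken. On the left the silyl group stands on C1, and C5 carries the fluorine. On the right both groups stand on C5. The ring has five atoms on both sides. Its double bonds have to move as well. C1-C7 rises to a double bond. C6-C3 rises to a double bond. C5-C6 drops to a single bond. C3-C7 drops to a single bond. As drawn, from left to right, this step is a [1,5]-sigmatropic shift of a silyl group around a cyclopentadiene ring.

I fix the ground next. The saddle point and the minima on both sides were optimised at B3LYP-D3(BJ)/def2-SVP. Every other level here is a single point on those structures. Unless something else is named, an energy here is an electronic energy at B3LYP-D3(BJ)/def2-SVP in the gas phase, and a barrier is counted from the reactant at its lowest located minimum. Two questions stay open. What does each other level do to the barrier? And how high does the barrier come out at each one?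

I go through the levels one at a time. In my opening move only the basis set changes. In the calculation, set against B3LYP-D3(BJ)/def2-SVP, B3LYP-D3(BJ)/6-31G(d)//B3LYP-D3(BJ)/def2-SVP moves the barrier, counted from the reactant at its lowest located minimum, by 0.1 kcal/mol, which counts as about the same, both in electronic energy in the gas phase. Now I change the method and keep that basis set. Set against B3LYP-D3(BJ)/def2-SVP, M06-2X/6-31G(d)//B3LYP-D3(BJ)/def2-SVP lowers the barrier, counted from the reactant at its lowest located minimum, by 1.8 kcal/mol, both in electronic energy in the gas phase. I keep this method and change the basis set. Set against B3LYP-D3(BJ)/def2-SVP, M06-2X/def2-TZVP//B3LYP-D3(BJ)/def2-SVP lowers the barrier, counted from the reactant at its lowest located minimum, by 2.6 kcal/mol, both in electronic energy in the gas phase. One more method remains, on that same basis set. Set against B3LYP-D3(BJ)/def2-SVP, PBE0-D3(BJ)/def2-TZVP//B3LYP-D3(BJ)/def2-SVP lowers the barrier, counted from the reactant at its lowest located minimum, by 3.1 kcal/mol, both in electronic energy in the gas phase.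

Now I write down the barriers themselves, in that same order, with the geometry's own level at the head. With the saddle point and the minima on both sides kept as optimised at B3LYP-D3(BJ)/def2-SVP, the barrier in electronic energy above the reactant at its lowest located minimum in the gas phase comes to 19.8 kcal/mol at B3LYP-D3(BJ)/def2-SVP, 19.7 kcal/mol at B3LYP-D3(BJ)/6-31G(d), 18.0 kcal/mol at M06-2X/6-31G(d), 17.2 kcal/mol at M06-2X/def2-TZVP and 16.7 kcal/mol at PBE0-D3(BJ)/def2-TZVP.

One quantity remains: the energy between the two sides of the step. I begin again with the geometry's own level, which gives a 9.3 kcal/mol reaction energy in electronic energy between the separate, relaxed molecules of the two sides at B3LYP-D3(BJ)/def2-SVP in the gas phase. The change of basis set brings an 8.2 kcal/mol reaction energy in electronic energy between the separate, relaxed molecules of the two sides at B3LYP-D3(BJ)/6-31G(d)//B3LYP-D3(BJ)/def2-SVP in the gas phase. The change of method brings a 9.0 kcal/mol reaction energy in electronic energy between the separate, relaxed molecules of the two sides at M06-2X/6-31G(d)//B3LYP-D3(BJ)/def2-SVP in the gas phase. That method's other basis set brings an 8.9 kcal/mol reaction energy in electronic energy between the separate, relaxed molecules of the two sides at M06-2X/def2-TZVP//B3LYP-D3(BJ)/def2-SVP in the gas phase. The final level brings a 9.2 kcal/mol reaction energy in electronic energy between the separate, relaxed molecules of the two sides at PBE0-D3(BJ)/def2-TZVP//B3LYP-D3(BJ)/def2-SVP in the gas phase.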